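What exactly do I quote as the barrier of this step, when several different numbers all seem to be correct?

Let us start with the drawing, `C[CH2:5][OH:3].COC[C:8](COC(C)=O)=[O:1]>>C[CH:5]=[O:3].COC[C@@H:8](COC(C)=O)[OH:1]`. C5 carries a methyl group, the hydroxyl oxygen O3 and the hydrogen H5, and O3 carries H3. C8 is a carbonyl carbon, double-bonded to O1 and flanked by two methylene groups: one bears a methoxy group, the other the oxygen of an acetate ester. Reading across the arrow, H5-C5 and O3-H3 break, while H5-C8 and H3-O1 form. C5-O3 rises to a double bond, and C8-O1 drops to a single bond.

The step drawn here, read from left to right, is an uncatalysed transfer of two hydrogens from an alcohol to a carbonyl group.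

The drawing leaves two questions open. How high does the saddle point between these two sides stand? And how does that height move from one kind of energy to the next? Each number below belongs to one and the same saddle point.

To fix the terms, here the level is ωB97M-V/def2-TZVP//B3LYP-D3(BJ)/def2-SVP in the gas phase, energies are told in electronic energy and a barrier is measured from the separated molecules, save where something else is named. The bare starting value is a barrier of 26.7 kcal/mol above the separated molecules, in electronic energy at ωB97M-V/def2-TZVP//B3LYP-D3(BJ)/def2-SVP in the gas phase. Next on the ladder stands a barrier of 24.3 kcal/mol above the separated molecules, in electronic energy with zero-point energy at ωB97M-V/def2-TZVP//B3LYP-D3(BJ)/def2-SVP in the gas phase.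

The enthalpy of activation is the enthalpy of the saddle point minus the enthalpy of the starting molecules, so it adds thermal terms to the difference in electronic energy. For this step the calculation arrives at a barrier of 23.4 kcal/mol above the separated molecules, in enthalpy at ωB97M-V/def2-TZVP//B3LYP-D3(BJ)/def2-SVP in the gas phase.

The next rung is a barrier of 37.8 kcal/mol above the separated molecules, in free energy (harmonic, 1 atm) at ωB97M-V/def2-TZVP//B3LYP-D3(BJ)/def2-SVP in the gas phase. Change the treatment of the low frequencies, and the saddle point stands at a barrier of 37.9 kcal/mol above the separated molecules, in free energy (low modes after Grimme, 1 atm) at ωB97M-V/def2-TZVP//B3LYP-D3(BJ)/def2-SVP in the gas phase. A change of standard state turns the harmonic figure into a barrier of 35.9 kcal/mol above the separated molecules, in free energy (harmonic, 1 M) at ωB97M-V/def2-TZVP//B3LYP-D3(BJ)/def2-SVP in the gas phase. The same change turns the other figure into a barrier of 36.0 kcal/mol above the separated molecules, in free energy (low modes after Grimme, 1 M) at ωB97M-V/def2-TZVP//B3LYP-D3(BJ)/def2-SVP in the gas phase.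

Now to where the step leads. The step has a -0.5 kcal/mol reaction energy between the minima at the two ends of the path, in electronic energy at B3LYP-D3(BJ)/def2-SVP in the gas phase. It also has a -1.6 kcal/mol reaction energy between the minima at the two ends of the path, in electronic energy at ωB97M-V/def2-TZVP//B3LYP-D3(BJ)/def2-SVP in the gas phase.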